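Notes on one step, two partners. In the first partner, `C/[CH:7]=[CH:9]/N`, the double bond runs between C7 and C9: C7 carries a methyl group and C9 carries an amino group, each with one hydrogen besides. In the second partner, `C[CH:2](C)[CH:3]=O`, C3 is the aldehyde carbon with its oxygen and one hydrogen, and its neighbour C2 carries two methyl groups and one hydrogen. Every heavy atom of either partner is a reacting carbon or sits directly on one.

As drawn, the step is `C/[CH:7]=[CH:9]/N.C[CH:2](C)[CH:3]=O>>C[CH:7]([CH:3]=O)[CH:9](N)[CH:2](C)C`.

Comparing the two sides: C2-C9 forms, C3-C7 forms and C2-C3 breaks, while C9-C7 drops to a single bond. That makes two bonds formed and one broken, with four carbons involved. In the drawn product these carbons are linked in the sequence C2, C9, C7, C3, so the pair from the double bond ends up between the two carbons that used to be joined. C7 keeps its methyl group and now also holds the aldehyde group. C9 keeps its amino group and now also holds C2 with its two methyl groups.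

From these structures alone, a forecaster built up an expectation. The forecaster reasoned that C7 would be the nucleophilic end of the double bond. It reasoned that C7 would attack the carbonyl carbon C3 in an aldol-type first phase at relatively little cost. C3 should then be turning tetrahedral and C9 should be turning cationic. Only then would the second and expensive phase come: C2 would migrate from C3 to C9, in the manner of a shift toward an electron-poor centre. The forecaster reasoned that the loss of the old bond and the making of the new one at the migrating carbon would run as a single event through a bridged arrangement. This migration should govern the transition state, so the forecaster judged that it would lie late along the path. The path as a whole should read as two stages passing through a single saddle. Cleaving an unactivated carbon-carbon bond with no charge or catalyst to assist should be costly.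

Now the calculation. Its transition state has the reacting atoms in a ring of four atoms, made up of C2, C3, C7 and C9. I want the path read from the reactant end toward the product end, with three labels in view: C3-C7, C2-C3 and C2-C9. Two conventions come in here. Charges are IAO charges and bond orders are Wiberg bond orders in the IAO basis. Barriers are counted from the complex of the two partners; unless something else is named they are given in electronic energy, in the gas phase, at B3LYP-D3(BJ)/def2-SVP.

Where does the transition state lie, and how much of each of the three bonds is there at it? The transition state lies at 49% of the stretch of the path in which the bonds change. In the optimised saddle structure, at 49% of the stretch of the path in which the bonds change the electronic energy at B3LYP-D3(BJ)/def2-SVP in the gas phase is 55.3 kcal/mol above the complex of the two partners, with C2-C9 at 2.54 Å (bond order 0.18), C3-C7 at 1.61 Å (0.80), C2-C3 at 2.01 Å (0.52).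

Now the height of that saddle. The climb to it comes to a 55.3 kcal/mol barrier in electronic energy above the complex of the two partners at B3LYP-D3(BJ)/def2-SVP in the gas phase. Beside it stands a 59.3 kcal/mol barrier in electronic energy above the complex of the two partners at ωB97M-V/def2-TZVP//B3LYP-D3(BJ)/def2-SVP in the gas phase. The blind forecast of 48.0 kcal/mol for the barrier in electronic energy above the complex of the two partners at B3LYP-D3(BJ)/def2-SVP in the gas phase was 7.3 kcal/mol too low. On where the saddle sits along the path: the blind forecast that the transition state would be late does not hold: judged by how far the bond changes have come, the transition state is central.

Do the bonds change together or one after the other? Take the new bond at C3 as the reference and read the other two against it. Along the path C2-C9 lags behind C3-C7, and along the path C2-C3 lags behind C3-C7. For the path as a whole, the blind forecast that the path would run in two stages does not hold: along the path the bonds change in one stage. As for C2-C3 and C2-C9 as a pair, the forecast that the two bonds would change together along the path has the numbers leaning against it: they put the breaking of C2-C3 ahead of the forming of C2-C9, though not by enough on every measure for a firm call.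

Next thing to look at: what remains of C2-C3 on the other side of the saddle, and how much of C2-C9 is there by now? Next on the path, at 97% of the stretch of the path in which the bonds change the electronic energy at B3LYP-D3(BJ)/def2-SVP in the gas phase is 16.1 kcal/mol above the complex of the two partners, with C2-C9 at 1.87 Å (bond order 0.84), C3-C7 at 1.50 Å (0.97), C2-C3 at 2.49 Å (0.03). At 97% of that stretch the path is not yet at its end: the energy there lies 26.9 kcal/mol above the minimum at the product end of the path. The step has a reaction energy of -10.8 kcal/mol in electronic energy between the minima at the two ends of the path at B3LYP-D3(BJ)/def2-SVP in the gas phase.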